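How far along its path does the saddle point lie in this step, `Clc1ccc(/[CH:8]=[S+:2]/[O-:9])cc1.c1cc([C:1]#[CH:7])co1>>Clc1ccc([C@@H:8]2[S:2][O:9][C:1](c3ccoc3)=[CH:7]2)cc1`, and does that go with other steps of its kind?

Let us begin with the ring of atoms in which the bonds change: at the saddle point the reacting atoms C8, S2, O9, C1 and C7 form a ring of five atoms. Every bond we need to follow lies in that ring.

As drawn, from left to right, this step is a 1,3-dipolar cycloaddition of a sulfine (a thiocarbonyl oxide) to an alkyne.

The sulfine, `Clc1ccc(/[CH:8]=[S+:2]/[O-:9])cc1`, brings three of those atoms. C8 carries one hydrogen and a benzene ring with a chlorine para to it, and C8 stands in a double bond to S2. S2 is drawn with a positive formal charge. O9, bonded to S2 alone, is drawn with a negative one. S2 and O9 bear no other group.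

The alkyne, `c1cc([C:1]#[CH:7])co1`, brings the remaining two atoms. C7 is its terminal carbon and bears one hydrogen. C1 is its inner carbon and bears a furan ring, joined through a ring carbon that is one atom removed from the ring oxygen. C7 and C1 are joined by a triple bond.

Now walk round the ring and see what has to happen. The two ends of the sulfine must reach the two ends of the alkyne. The C8-C7 bond forms, carbon to carbon, between the atom with the chlorophenyl group and the terminal carbon. The O9-C1 bond forms as well, and it puts the oxygen on the carbon that holds the furan ring. Two bonds form and none breaks outright. C8-S2 drops to a single bond. C7-C1 drops to a double bond. The formal charges on S2 and O9 are gone in the drawn product.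

The product, `Clc1ccc([C@@H:8]2[S:2][O:9][C:1](c3ccoc3)=[CH:7]2)cc1`, has its atoms in the order C8, S2, O9, C1, C7 around a closed ring, with C7 joined back to C8 through the new bond. C8 is now a saturated carbon with its hydrogen and its chlorophenyl group, drawn with a defined configuration. C7 keeps its hydrogen. C1 keeps the furan ring and now carries O9 as well. The furan ring and the chlorinated benzene ring are drawn unchanged.

Counted from the complex of the two partners, the energies are electronic, at B3LYP-D3(BJ)/def2-SVP in the gas phase; how far a bond has come is measured by the share made of its change in Wiberg bond order from end to end of the path. The barrier comes to 17.2 kcal/mol, the reaction energy to -53.3 kcal/mol. The saddle point has C8-C7 at 2.07 Å (bond order 0.41) and O9-C1 at 2.36 Å (bond order 0.22). 31%: so far, on the mean, the two forming bonds have come at the saddle point; over 405 steps of the class, computed alike, the median is 30%, and the middle eight tenths run from 28% to 31%: this step lies at the upper edge of that span, within a point of its end. These steps split at their median reaction energy, -57.5 kcal/mol: the more downhill half has its saddle points at a median of 29%, the other half at 30%: within a point of each other: in this class the two halves do not part; this step is of the less downhill half. Beside two other classes computed alike, from the most downhill on, each with its median reaction energy and the median of how far the bonds have come at its saddle points: this step's own class, 405 steps: -57.5 kcal/mol, 30%; 53 steps of the kind a [2+2] cycloaddition of a ketene with an alkene to a cyclobutanone: -28.4 kcal/mol, 41%; 46 steps of the kind a 1,3-shift of a silyl group from nitrogen to oxygen: +9.2 kcal/mol, 51%. Within 2 points of the median of this step's class: there lie eight of ten or more of its steps, and so much a next step of the class has to allow for. Oxidised sulfur needs a larger basis than def2-SVP. On the same geometries the more reliable ωB97M-V/def2-TZVP gives this step a barrier of 23.6 kcal/mol and a reaction energy of -47.3 kcal/mol. At ωB97M-V/def2-TZVP the median reaction energy for this step's class would be about -50 kcal/mol in place of -57.5 kcal/mol.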